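Which bonds have to be made in `[CH2:6]=[N+:9]=[N-:5].CCO[C:8](C)=[CH2:3]>>CCO[C@:8]1(C)[CH2:6][N:9]=[N:5][CH2:3]1`? C6-C8 and N5-C3 are the two new bonds, and C6-N9 and C8-C3 each drop to a single bond. The step drawn here, read from left to right, is a 1,3-dipolar cycloaddition of a diazo compound to an alkene.

What are you looking at on the left of the arrow? One molecule, `[CH2:6]=[N+:9]=[N-:5]`, is diazomethane, a chain of three heavy atoms: C6, N9 and N5. C6 is a methylene end with two hydrogens, and it is double-bonded to N9. N9 carries the formal positive charge and is double-bonded to N5, the terminal nitrogen, which carries the formal negative charge.

The other molecule, `[CH2:3]=[C:8](C)OCC`, is the alkene, and its double bond joins C8 to C3. C3 is a plain methylene end with two hydrogens. And what sits on C8? You find two groups there: a methyl group and an ethoxy group, whose oxygen is bonded directly to C8. So C8 bears no hydrogen at all.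

Which end of the chain meets which end of the alkene? Read the labels: C6, the carbon of the diazo molecule, bonds to C8, the carbon with the methyl and ethoxy groups. N5, the terminal nitrogen, bonds to C3, the methylene carbon. N9 takes no new partner, and N9-N5 is drawn as a double bond on both sides of the arrow.

What is new in the product, `CCO[C:8]1(C)[CH2:6][N:9]=[N:5][CH2:3]1`? You now have a ring of five atoms, closed by the two new bonds, and the formal charges of the left-hand side are gone. Its two nitrogens stand side by side in the ring, each bearing one ring carbon, and C8 now bears the ethoxy group, the methyl group, C6 and C3.

Both barriers count from the separated molecules, at B3LYP-D3(BJ)/def2-SVP, with geometries and harmonic frequencies of that level, as ideal gases at 298.15 K and 1 atm each; in this class two molecules meet at the saddle point. Added here are the changes in zero-point energy and thermal enthalpy and the entropy term, which is minus the temperature times the change in entropy. This reaction's barrier: 20.3 kcal/mol in electronic energy, 33.5 kcal/mol in free energy; the correction is +13.2 kcal/mol. Two molecules become one unit at the saddle point, so free motion turns into vibration: the entropy term alone comes to +12.6 kcal/mol. 641 reactions of the class are counted: their median correction is +14.4 kcal/mol, and four of five run from +13.4 kcal/mol to +15.5 kcal/mol; here it lies under that range. What to try on a further reaction of the class: add 14.4 kcal/mol, allow a margin of 1.1 kcal/mol; at least four cases in five stayed inside that. Here: 34.7 kcal/mol by the sum, 33.5 kcal/mol by the calculation: 1.2 kcal/mol apart, outside the margin.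

How often such an estimate holds was counted on some computed cases of the class; for further cases it may hold less often.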